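The bonds to be made and broken, by atom label, come off this drawing: `C[Si](C)(C)O[CH:1]=[CH2:5].C[C:6](=[O:8])[O:2][OH:4]>>C[Si](C)(C)O[C@H:1]1[CH2:5][O:4]1.C[C:6]([OH:8])=[O:2]`. The step drawn here, read from left to right, is an epoxidation of an alkene by a peracid (the Prilezhaev reaction). Three bonds form: C5-O4, C1-O4 and H4-O8. Two break: O4-H4 and O4-O2. Three bonds change order as drawn: C5-C1 drops to a single bond, C6-O8 drops to a single bond, and O2-C6 rises to a double bond.

Now the partners. The alkene is the trimethylsilyl enol ether of acetaldehyde, and C1 and C5 are the two carbons of its double bond. C1 carries one hydrogen and the oxygen that links it to silicon, and that silicon bears three methyl groups. C5 is a methylene end with two hydrogens and no other substituent. The peracid is peracetic acid. Its chain runs from the methyl group to C6, which carries the carbonyl oxygen O8, and on through O2 and O4 to H4. O4 is the terminal peroxide oxygen, the one bearing the hydrogen, and it is the atom that passes to the alkene. H4 passes to O8, within the same acid fragment, and O2 stays on C6.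

What is new in one product is a three-membered ring of C1, C5 and O4, an epoxide, with the silyloxy group on C1 and one defined configuration drawn at that carbon. What is new in the other, acetic acid, is the hydroxyl group at O8, with O2 now as the carbonyl oxygen.

Both barriers are electronic energies in the gas phase, counted from the separated molecules, on geometries from B3LYP-D3(BJ)/def2-SVP. Between B3LYP-D3(BJ)/def2-SVP and ωB97M-V/def2-TZVP this step's barrier moves by +13.4 kcal/mol: from 6.2 kcal/mol to 19.6 kcal/mol. Over 149 steps of the class, computed alike, that change has a median of +12.4 kcal/mol; its middle eight tenths run from +10.9 kcal/mol to +13.4 kcal/mol: this step lies at the upper edge of that span. In eight of ten or more of these steps the class's median, added to the barrier at B3LYP-D3(BJ)/def2-SVP, gave the barrier at ωB97M-V/def2-TZVP to within 1.5 kcal/mol: on a next step of the class computed alike allow for that much. For this step too the sum came within the allowance: 18.6 kcal/mol, 1.0 kcal/mol from its barrier at ωB97M-V/def2-TZVP.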